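`c1(cc(C#N)cc(c1)C(c1cc(ccc1[O:1][CH2:3][C:2]([NH:6][c:4]1ccc(S(N)(=O)=O)n[c:8]1C)=[O:7])Cl)=O)Cl`

The same bonds stand on both sides of this step: the pyridine ring with its methyl and sulfonamide, the amide, the methylene C3, the ether oxygen O1, and the benzophenone with its chlorines and nitrile. The molecule is `c1(cc(C#N)cc(c1)C(c1cc(ccc1[O:1][CH2:3][C:2]([NH:6][c:4]1ccc(S(N)(=O)=O)n[c:8]1C)=[O:7])Cl)=O)Cl`. The part that moves is C2-N6, which joins the carbonyl carbon C2 to the nitrogen N6, and N6 also holds C4 of the pyridine ring and H6. The step is a turn around the carbon-nitrogen bond of an N-aryl amide. A forecast and a calculation both address this turn. Both geometries and energies were obtained with OrbMol v2 (a neural network potential).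

The forecaster had the drawing, the type of step and a note on the start, and no number. It reasoned that turning C2-N6 breaks the donation of the nitrogen lone pair into the carbonyl, and it took a simple secondary amide in the gas phase as its yardstick. It judged that the electron-poor pyridine ring, made poorer by the sulfonamide, competes for that lone pair and lowers the barrier, while the methyl beside C4 twists the ring out of the amide plane and gives part of that back. It added a little for a contact between H6 and the ether oxygen O1, which it mistakenly took to be present at the start and lost on the way up. For the end it pictured H6 beside O7 and the methyl-bearing ring pushed toward C3 and the aryloxy arm, with the contact gone and strain added, though stacking against the benzophenone might repay some of this. It therefore placed the end uphill of the start, by the price of a plain secondary amide plus the loss of that supposed contact. At the saddle it expected C2-N6 to stretch as the bond gave up its double-bond character.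

The calculation followed the whole turn. C4 and H6 trade places: C4 is on the side of O7 at the start, H6 at the end. At the start the torsion O7-C2-N6-H6 is about 175°, at the saddle point 71°, at the end about 0°. The torsion O7-C2-N6-C4 is about 0° at the start, -61° at the saddle point and about 165° at the end. At the transition state both groups on N6 lean toward O7, one on each face of the carbonyl plane. C2-N6 passes from 1.37 Å through 1.44 Å in the transition state to 1.38 Å. For the axis at the transition state the guess stood at 1.43 Å, 0.01 Å too short. The total of the bond angles around N6 is 360° at the start, about 340° at the transition state and 359° at the end.

The neighbouring groups join in. The group joined through C4-N6 turns as well. The tilt about C4-N6, counted from flat, moves from about 15° through about 20° at the saddle point to about 15°. The group joined through C2-C3 turns as well. The dihedral angle N6-C2-C3-O1 goes from about 175° through -174° in the transition state to about -60°. O1 thus points away from H6 at the start, so the contact that the forecaster assumed is absent.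

Now the energies. The measure is gas-phase electronic energy, from the starting minimum, if nothing else is said. The path climbs to a saddle point 13.8 kcal/mol above the start in electronic energy. The path started from one starting conformer. The guess for the barrier in electronic energy, 17.0 kcal/mol, ended up 3.2 kcal/mol too high. The thermal treatment gives a barrier of 13.8 kcal/mol in free energy (298 K, one atmosphere, low modes after Grimme). The end faces a return barrier of 15.4 kcal/mol in electronic energy. The second minimum sits 1.6 kcal/mol below the first in electronic energy. In free energy at 298 K the end lies at 0.6 kcal/mol against the start. The guess for the end minus the start in electronic energy, 5.0 kcal/mol, came out 6.6 kcal/mol too high. OrbMol v2 stands in for ωB97M-V in def2-TZVPD. A further route for the turn deserves a note. Only one of the two ways over the top was followed.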